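Which bonds have to be made, and which have to give up bond order, in `Clc1ccc([C:3]#[N+:9][S-:4])cc1.C[C:5]#[C:6]C(F)F>>C[c:5]1[s:4][n:9][c:3](-c2ccc(Cl)cc2)[c:6]1C(F)F`? Read the labels across the arrow. Two bonds form: C3-C6 and S4-C5. On the left, C3-N9 and C5-C6 are drawn as triple bonds; on the right, both stand inside a ring, each at a reduced order.

What does each molecule bring? In the chlorine-bearing molecule, C3 carries the chlorophenyl ring, N9 bears a formal plus charge and S4 a formal minus charge. The chain of C3, N9 and S4 offers its two ends, C3 and S4, to the alkyne. In the alkyne, C5 carries a methyl group and C6 a difluoromethyl group. Now trace the labels into the product: S4 ends up on the carbon with the methyl group, C3 on the carbon with the difluoromethyl group, and S4, N9, C3, C6 and C5 make up a five-membered ring. As drawn, from left to right, this step is a 1,3-dipolar cycloaddition of a nitrile sulfide to an alkyne.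

Where does the calculation stand? The saddle point and the minima on both sides were optimised at B3LYP-D3(BJ)/def2-SVP. Four other levels come in as single points on those geometries. That leaves you three open questions. How high is the barrier at the geometry's own level? How far does each other level shift it? And what happens to the reaction energy from level to level? Keep one convention in mind: what follows is electronic energy at B3LYP-D3(BJ)/def2-SVP in the gas phase wherever nothing else is named, with each barrier counted from the complex of the two partners.

Take the shifts ahead of the barriers themselves. Start with the basis set alone. In electronic energy in the gas phase, the change from B3LYP-D3(BJ)/def2-SVP to B3LYP-D3(BJ)/def2-TZVP//B3LYP-D3(BJ)/def2-SVP moves the barrier, counted from the complex of the two partners, by 0.9 kcal/mol, which counts as about the same. What happens when the functional and the basis set both change? In electronic energy in the gas phase, the change from B3LYP-D3(BJ)/def2-SVP to M06-2X/6-311+G(d,p)//B3LYP-D3(BJ)/def2-SVP raises the barrier, counted from the complex of the two partners, by 2.9 kcal/mol. And at the next single point? In electronic energy in the gas phase, the change from B3LYP-D3(BJ)/def2-SVP to ωB97M-V/def2-TZVP//B3LYP-D3(BJ)/def2-SVP raises the barrier, counted from the complex of the two partners, by 1.8 kcal/mol. And at the last one? In electronic energy in the gas phase, the change from B3LYP-D3(BJ)/def2-SVP to ωB97X-D/def2-TZVP//B3LYP-D3(BJ)/def2-SVP raises the barrier, counted from the complex of the two partners, by 4.4 kcal/mol.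

Now the barriers themselves, in the same order, with the geometry's own level at the head. In the calculation, the barrier in electronic energy above the complex of the two partners in the gas phase, always with the saddle point and the minima on both sides as optimised at B3LYP-D3(BJ)/def2-SVP, comes to 15.5 kcal/mol at B3LYP-D3(BJ)/def2-SVP, 16.3 kcal/mol at B3LYP-D3(BJ)/def2-TZVP, 18.4 kcal/mol at M06-2X/6-311+G(d,p), 17.3 kcal/mol at ωB97M-V/def2-TZVP and 19.8 kcal/mol at ωB97X-D/def2-TZVP.

Now the reaction energies, taken between the same minima and in the same order. The calculation opens with a reaction energy in electronic energy between the minima at the two ends of the path at B3LYP-D3(BJ)/def2-SVP in the gas phase that comes to -71.8 kcal/mol. Next you meet a reaction energy in electronic energy between the minima at the two ends of the path at B3LYP-D3(BJ)/def2-TZVP//B3LYP-D3(BJ)/def2-SVP in the gas phase that comes to -70.0 kcal/mol. Then comes a reaction energy in electronic energy between the minima at the two ends of the path at M06-2X/6-311+G(d,p)//B3LYP-D3(BJ)/def2-SVP in the gas phase that comes to -73.2 kcal/mol. The next single point brings a reaction energy in electronic energy between the minima at the two ends of the path at ωB97M-V/def2-TZVP//B3LYP-D3(BJ)/def2-SVP in the gas phase that comes to -80.9 kcal/mol. The final entry is a reaction energy in electronic energy between the minima at the two ends of the path at ωB97X-D/def2-TZVP//B3LYP-D3(BJ)/def2-SVP in the gas phase that comes to -77.9 kcal/mol.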